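Let us start with what is drawn in `C[C@@H:7](C(F)(F)C(F)(F)F)/[CH:2]=[CH:8]\[CH:5]=[CH2:6]`. C7 is a saturated carbon that carries a methyl group, a pentafluoroethyl group and the hydrogen H7. It is joined to C2, and from there the chain runs through C8 and C5 out to the methylene end C6. In the product `C/[C:7](C(F)(F)C(F)(F)F)=[CH:2]\[CH:8]=[CH:5]/[CH3:6]`, the former H7 sits on C6. So H7-C7 breaks and H7-C6 forms. C7-C2 rises to a double bond and C2-C8 drops to a single bond. C8-C5 rises to a double bond and C5-C6 drops to a single bond.

What would we say with no computer at hand? The forecaster reasoned that the cis arrangement of the chain should let C6 reach H7 without any prior isomerisation. It expected a price all the same, since the old bond to hydrogen would have to stretch while the new one would be only partly made. The forecaster thought the fluorinated group would change this only slightly. For the reaction energy it expected a gain from the added substitution of the product diene, and it expected the fluorinated group on an alkene carbon to take some of that gain back.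

Now we need a convention: barriers are counted from the reactant at its lowest located minimum; unless something else is named they are given in electronic energy, in the gas phase, at ωB97M-V/def2-TZVP//B3LYP-D3(BJ)/def2-SVP. For the saddle point we then write a 40.6 kcal/mol barrier in electronic energy above the reactant at its lowest located minimum at ωB97M-V/def2-TZVP//B3LYP-D3(BJ)/def2-SVP in the gas phase. On the height of the climb, the blind forecast of 35.0 kcal/mol for the barrier in electronic energy above the reactant at its lowest located minimum at ωB97M-V/def2-TZVP//B3LYP-D3(BJ)/def2-SVP in the gas phase came out 5.6 kcal/mol too low. The blind forecast of -4.0 kcal/mol for the reaction energy in electronic energy between the separate, relaxed molecules of the two sides at ωB97M-V/def2-TZVP//B3LYP-D3(BJ)/def2-SVP in the gas phase came out 2.2 kcal/mol too low.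

Next, the kind of energy. Zero-point energy is the vibrational energy that a molecule keeps even in its lowest vibrational state. Adding it, we have a 37.6 kcal/mol barrier in electronic energy with zero-point energy above the reactant at its lowest located minimum at ωB97M-V/def2-TZVP//B3LYP-D3(BJ)/def2-SVP in the gas phase. The thermal terms bring us to a 36.9 kcal/mol barrier in enthalpy above the reactant at its lowest located minimum at ωB97M-V/def2-TZVP//B3LYP-D3(BJ)/def2-SVP in the gas phase. With the entropy term we arrive at a 38.8 kcal/mol barrier in free energy (harmonic, 1 atm) above the reactant at its lowest located minimum at ωB97M-V/def2-TZVP//B3LYP-D3(BJ)/def2-SVP in the gas phase. Treating the soft vibrations differently, we get a 38.5 kcal/mol barrier in free energy (low modes after Grimme, 1 atm) above the reactant at its lowest located minimum at ωB97M-V/def2-TZVP//B3LYP-D3(BJ)/def2-SVP in the gas phase. With the other standard state the board shows a 38.8 kcal/mol barrier in free energy (harmonic, 1 M) above the reactant at its lowest located minimum at ωB97M-V/def2-TZVP//B3LYP-D3(BJ)/def2-SVP in the gas phase.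

Then the functional and basis set: with the saddle point and the minima on both sides kept as optimised at B3LYP-D3(BJ)/def2-SVP, the barrier in electronic energy above the reactant at its lowest located minimum in the gas phase comes to 36.7 kcal/mol at B3LYP-D3(BJ)/def2-SVP, 34.7 kcal/mol at PBE0-D3(BJ)/def2-SVP, 35.9 kcal/mol at PBE0-D3(BJ)/def2-TZVP, 40.2 kcal/mol at ωB97X-D/def2-TZVP and 40.6 kcal/mol at ωB97M-V/def2-TZVP. Against the geometry's own level, in electronic energy in the gas phase, the change from B3LYP-D3(BJ)/def2-SVP to ωB97X-D/def2-TZVP//B3LYP-D3(BJ)/def2-SVP raises the barrier, counted from the reactant at its lowest located minimum, by 3.5 kcal/mol. Likewise, in electronic energy in the gas phase, the change from B3LYP-D3(BJ)/def2-SVP to PBE0-D3(BJ)/def2-SVP//B3LYP-D3(BJ)/def2-SVP lowers the barrier, counted from the reactant at its lowest located minimum, by 2.0 kcal/mol.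

Finally the surroundings: going from the gas phase to the SMD (solvation model based on density) continuum model of acetonitrile at B3LYP-D3(BJ)/def2-SVP, in electronic energy, moves the barrier, counted from the reactant at its lowest located minimum, by 0.4 kcal/mol, which counts as about the same. For the second solvent, going from the gas phase to the SMD (solvation model based on density) continuum model of toluene at B3LYP-D3(BJ)/def2-SVP, in electronic energy, moves the barrier, counted from the reactant at its lowest located minimum, by 0.0 kcal/mol, which counts as about the same.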